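The bonds that have to be made and broken are named by the atom labels of the reaction `CC/[CH:8]=[N+:7](/C)[O-:2].N#C[C:4](C#N)=[CH2:9]>>CC[C@H:8]1[N:7](C)[O:2][C:4](C#N)(C#N)[CH2:9]1`. As drawn, from left to right, this step is a 1,3-dipolar cycloaddition of a nitrone to an alkene. The nitrone holds a chain of three reacting atoms, C8, N7 and O2. C8 carries an ethyl group and one hydrogen, and a double bond joins it to N7. N7 bears a methyl group and the formal positive charge, and O2, attached to N7 alone, bears the formal negative charge. The alkene holds two reacting atoms: C9 is a methylene end with two hydrogens, and C4 carries two cyano groups. Two bonds form, and each joins one end of the nitrone chain to one end of the alkene. C8-C9 forms between the carbon with the ethyl group and the methylene end, and O2-C4 forms between the oxygen and the carbon with the two cyano groups. C8-N7 drops to a single bond, and C9-C4 drops to a single bond. As drawn, a single bond joins N7 and O2 on both sides of the arrow. The ethyl group, the methyl group and the two cyano groups stand outside the reacting atoms, and all atoms of both molecules appear in the one product. At the saddle point the reacting atoms form a ring of five atoms. The product has a new saturated five-membered ring, in which O2 is bonded to N7 and C4, and no formal charge remains. C8 is now a stereocentre drawn with one configuration, bearing the ethyl group, one hydrogen, N7 and C9; C9 is a ring methylene; C4 bears the two cyano groups, O2 and C9; N7 bears its methyl group and is neutral. The geometries come from B3LYP-D3(BJ)/def2-SVP; the barriers, electronic energies in the gas phase, count from the complex of the two partners. A complex of the two molecules lies 9.4 kcal/mol below them at B3LYP-D3(BJ)/def2-SVP, and the saddle point 1.4 kcal/mol below them: counted from the separated molecules the barrier would be negative, so the barriers here count from the complex. The depth of the complex is no sharp number here: in a double-zeta basis close partners borrow each other's basis functions, and that lowers both the complex and the transition state by a few kcal/mol against the separated molecules. This step's barrier reads 8.0 kcal/mol at B3LYP-D3(BJ)/def2-SVP and 10.6 kcal/mol at B3LYP-D3(BJ)/def2-TZVP, a move by +2.6 kcal/mol. Of its class 386 steps are computed alike: for them that move has a median of +2.5 kcal/mol, and eight of ten lie between +1.7 kcal/mol and +3.1 kcal/mol: this step lies inside that span. A next step of this class computed alike: its barrier at B3LYP-D3(BJ)/def2-SVP plus the class's median, give or take 0.8 kcal/mol, is what to expect at B3LYP-D3(BJ)/def2-TZVP: it held in eight of ten or more of these steps. For this step the sum is 10.5 kcal/mol and the barrier at B3LYP-D3(BJ)/def2-TZVP 10.6 kcal/mol: 0.1 kcal/mol apart, within the allowance; with nothing added the two barriers lie 2.6 kcal/mol apart; this step is one of the 386 steps counted.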